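Begin with the drawing and trust nothing beyond it: `CC(=O)/[C:2](C)=[S+:3]/[O-:7].FC(F)(F)OC[C:5]#[CH:1]>>CC(=O)[C@@:2]1(C)[S:3][O:7][CH:1]=[C:5]1COC(F)(F)F`. C2 carries a methyl group and an acetyl group and is double-bonded to S3. S3 bears a formal positive charge, and O7, bonded to S3, bears a formal negative charge. On the other molecule, C1 is the alkyne end that carries hydrogen, and C5 carries a methylene group, which links to a trifluoromethoxy group. The step drawn here, read from left to right, is a 1,3-dipolar cycloaddition of a sulfine (a thiocarbonyl oxide) to an alkyne. This sulfine has two forms, and this step starts from the one with the larger group on carbon across from the oxygen; its barrier and reaction energy count from that form alone. Before going on, partner A is `CC(=O)/[C:2](C)=[S+:3]/[O-:7]`, which bears C2, S3 and O7, and partner B is `[CH:1]#[C:5]COC(F)(F)F`, which bears C1 and C5.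

What must change? Two bonds form, C2-C5 and O7-C1, and a five-membered ring closes through C2, S3, O7, C1 and C5. C2-S3 drops to a single bond, and the triple bond C5-C1 becomes a double bond. That much is drawn. The drawing leaves the rest open. How far apart are the reacting atoms at the saddle point? How far has each new bond come there? Which partner gives electrons? What does the bending of each partner cost, and how high is the barrier?

Take the geometry. The saddle point, a structure with a single imaginary frequency of 443i cm-1, has 2.32 Å for C2-C5 and 2.04 Å for O7-C1 at the transition state. The reacting atoms form a ring of five atoms there, and the acetyl group's carbonyl is s-trans to the reacting C2-S3 double bond. For scale, the product has C2-C5 measuring 1.52 Å at the product end of the path and O7-C1 measuring 1.35 Å.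

Lengths alone leave the extent of bonding unmeasured, and a second measure is needed. Here the bond orders are of Wiberg's kind, in the IAO basis and the charges are IAO charges, at B3LYP-D3(BJ)/def2-SVP. The saddle point has a bond order of 0.29 for C2-C5 at the transition state and a bond order of 0.35 for O7-C1. As fractions of the whole journey, C2-C5 has made 29% of its change in bond order, and O7-C1 has made 32% of its change in bond order. Comparing the two, O7-C1 and C2-C5 are about equally far along at the transition state. On average the two forming bonds stand at 31% of their change in bond order at the transition state, and this is an early transition state. And the bonds already present in the ring? At the saddle point the calculation finds a bond order of 1.29 for C2-S3 at the transition state, a bond order of 2.45 for C5-C1 and a bond order of 1.15 for S3-O7. Does the path pause anywhere on the way? Along the path the bonds change in one stage.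

Now the question of electrons. The frontier orbitals offer one clue: the gap from the HOMO of partner A to the LUMO of partner B at B3LYP-D3(BJ)/def2-SVP, 7.3 eV, is larger than the gap from the HOMO of partner B to the LUMO of partner A at B3LYP-D3(BJ)/def2-SVP, 4.8 eV. The charges speak to it as well: partner B has given up 0.04 e of charge at the transition state, and partner A has taken up 0.04 e of charge at the transition state.

Energies are the last thing to pin down, and their terms need stating. Here energies are given in electronic energy at ωB97M-V/def2-TZVP//B3LYP-D3(BJ)/def2-SVP in the gas phase and a barrier is counted from the separated molecules, unless something else is named. What does the bending cost, and what does the contact between the partners return? The 15.5 kcal/mol of electronic energy to distort partner A, the 9.9 kcal/mol of electronic energy to distort partner B and the electronic interaction energy of -12.5 kcal/mol between them add up to the barrier of 12.9 kcal/mol in electronic energy above the separated molecules at B3LYP-D3(BJ)/def2-SVP in the gas phase. How much does the height depend on the method? With the saddle point and the minima on both sides kept as optimised at B3LYP-D3(BJ)/def2-SVP, the barrier in electronic energy above the separated molecules in the gas phase comes to 12.9 kcal/mol at B3LYP-D3(BJ)/def2-SVP, 22.0 kcal/mol at B3LYP/6-31G(d), 15.9 kcal/mol at M06-2X/6-31G(d), 26.3 kcal/mol at ωB97X-D/def2-TZVP and 23.3 kcal/mol at ωB97M-V/def2-TZVP. And where does the step end? The calculation arrives at a reaction energy that comes to -51.6 kcal/mol between the separate, relaxed molecules of the two sides, in electronic energy at ωB97M-V/def2-TZVP//B3LYP-D3(BJ)/def2-SVP in the gas phase.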